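How high is the barrier for `COC(=O)[C:5](/[CH:3]=[N:4]/c1ccc(OC)cc1)=[N+:6]=[N-:9]>>COC(=O)[c:5]1[cH:3][n:4](-c2ccc(OC)cc2)[n:9][n:6]1`, and what does its transition state look like?

Let us begin with what the forecaster could see: the structures, the bonds that change, the level of theory, the medium and the question. It could see no number from the calculation.

So read the drawing as it did, atom by atom. On the left, C5 carries the ester group and is bonded to C3. C3 is joined by a double bond to N4, and N4 bears the para-methoxyphenyl group. C5 also carries the diazo group, in which N6 has the formal plus charge and the terminal N9 has the formal minus charge. N4 and N9 are the two atoms that must meet, and N4-N9 is the one bond marked as forming. The product holds a five-membered ring.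

The step drawn here, read from left to right, is a ring closure of an alpha-diazoimine to a 1,2,3-triazole.

From these structures the forecaster reasoned that N4 would use its lone pair to attack N9. It expected the electrons of C5, C3, N4, N9 and N6 to reorganise into the new ring, and it reasoned that this closure should be fast. Two substituents should pull in opposite directions. The ester on C5 was thought to draw electron density away from the diazo carbon and raise the barrier somewhat. The forecaster reasoned that the methoxyphenyl group would push electron density onto the imine nitrogen and help its attack on the diazo end. The forecaster assumed that the lone pair of N4 would already face N9 once the chain turned about the C3-C5 bond. The forecaster judged that bending the diazo group at N6 would cost some energy. The forecaster inferred a barrier from these competing effects. The forecaster reasoned that a strongly stabilised product and a strongly downhill reaction would bring the transition state early. It expected the new bond to be still long at that point.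

Now we can turn to the calculation, and to the saddle point itself. The optimised structure has a single imaginary frequency of 143i cm-1. The path runs in two stages through a single transition state, with no minimum between them.

Next comes the height of that saddle point. Energies are given in electronic energy at ωB97M-V/def2-TZVP//B3LYP-D3(BJ)/def2-SVP in the gas phase, unless something else is named, and a barrier is counted from the minimum at the reactant end of the path. The climb comes out as a 9.5 kcal/mol barrier in electronic energy above the minimum at the reactant end of the path at ωB97M-V/def2-TZVP//B3LYP-D3(BJ)/def2-SVP in the gas phase. The blind forecast of 14.0 kcal/mol for the barrier in electronic energy above the minimum at the reactant end of the path at ωB97M-V/def2-TZVP//B3LYP-D3(BJ)/def2-SVP in the gas phase was 4.5 kcal/mol too high. For the whole step the calculation arrives at a reaction energy in electronic energy between the minima at the two ends of the path at ωB97M-V/def2-TZVP//B3LYP-D3(BJ)/def2-SVP in the gas phase that comes to -19.6 kcal/mol.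

Let us look at the new bond. The transition state has an N4-N9 distance of 2.25 Å at the transition state. The forecast of 2.10 Å for N4-N9 was 0.15 Å too short, which counts as a hit. The closed ring has an N4-N9 distance of 1.36 Å at the product end of the path.

Two definitions are needed for the electrons. By bond order is meant the Wiberg bond order in the IAO basis, by charge the IAO charge, at B3LYP-D3(BJ)/def2-SVP. Start with the two atoms that meet. The open chain has N4 with a charge of -0.29 e at the reactant end of the path and N9 with a charge of -0.03 e. The saddle point has N4 with a charge of -0.23 e at the transition state and N9 with a charge of -0.02 e.

The bonds around the closing ring come next. The transition state carries N4-N9 with a bond order of 0.31 and C3-C5 with a bond order of 1.16. Beside them stand N4-C3 with a bond order of 1.69 and N6-N9 with a bond order of 2.25. N4-N9 has made 23% of its change in bond order.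

Now the position along the path. The blind forecast that the transition state would be early holds: this is an early transition state.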